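`C[CH:6]([CH3:7])[S@@+:4](C)[CH-:5]c1cc(F)cc(F)c1`

Sulfur S4 carries a formal positive charge and three carbons: a methyl group, C6 of an isopropyl group, and C5. Carbon C5 has a formal negative charge and bears a difluorophenyl ring. C7 is one of the two methyl carbons on C6, and H7 is one of its hydrogens. The reaction as drawn is `C[CH:6]([CH3:7])[S@@+:4](C)[CH-:5]c1cc(F)cc(F)c1>>C[CH:6]=[CH2:7].C[S:4][CH2:5]c1cc(F)cc(F)c1`.

As drawn, from left to right, this step is an alpha',beta elimination of a free sulfonium ylide over five centres, the ylide carbon taking the beta hydrogen, giving an alkene and a sulfide.

Which bonds change? H7-C5 forms, H7-C7 breaks and C6-S4 breaks, and C7-C6 rises to a double bond.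

What could be foreseen from the drawing alone? From the structures one would expect C5 to act as an internal base and to reach across sulfur for H7. The forecaster pictured one cyclic motion of C5, S4, C6, C7 and H7. It reasoned that a methyl hydrogen could swing close to C5 with ease. The forecaster argued that the positive charge on sulfur would weaken the breaking carbon-sulfur bond. It thought that delocalisation into the ring would make C5 a slightly weaker base and raise the barrier. It reasoned that C5 would still be strong enough to remove an ordinary alkyl hydrogen.

What of the overall energy? The forecaster reasoned that the reactant would carry separated charges, and mistakenly saw nothing to stabilise them, though the ring and the adjacent sulfur both stabilise the charge on C5. It expected the step to neutral closed-shell molecules to run downhill. It reasoned that the bonds gained should outweigh the weak carbon-sulfur bond and the alkyl carbon-hydrogen bond that are lost.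

How high is the climb? Here the level is ωB97M-V/def2-TZVP//B3LYP-D3(BJ)/def2-SVP in the gas phase, energies are told in electronic energy and a barrier is measured from the reactant at its lowest located minimum, save where something else is named. The calculation gives a barrier of 23.4 kcal/mol at ωB97M-V/def2-TZVP//B3LYP-D3(BJ)/def2-SVP in the gas phase, in electronic energy, above the reactant at its lowest located minimum. On the height of the climb, the blind forecast of 22.0 kcal/mol for the barrier in electronic energy above the reactant at its lowest located minimum at ωB97M-V/def2-TZVP//B3LYP-D3(BJ)/def2-SVP in the gas phase lies 1.4 kcal/mol under the calculated value and counts as a hit.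

What does the kind of energy do to that number? Adding the vibrational ground state brings a barrier of 20.7 kcal/mol at ωB97M-V/def2-TZVP//B3LYP-D3(BJ)/def2-SVP in the gas phase, in electronic energy with zero-point energy, above the reactant at its lowest located minimum. Enthalpy then gives a barrier of 20.5 kcal/mol at ωB97M-V/def2-TZVP//B3LYP-D3(BJ)/def2-SVP in the gas phase, in enthalpy, above the reactant at its lowest located minimum. The next kind yields a barrier of 21.2 kcal/mol at ωB97M-V/def2-TZVP//B3LYP-D3(BJ)/def2-SVP in the gas phase, in free energy (harmonic, 1 atm), above the reactant at its lowest located minimum. Treating the low modes separately yields a barrier of 21.0 kcal/mol at ωB97M-V/def2-TZVP//B3LYP-D3(BJ)/def2-SVP in the gas phase, in free energy (low modes after Grimme, 1 atm), above the reactant at its lowest located minimum.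

The standard state of a dissolved species is the reference concentration to which its free energy is referred. On that footing the harmonic treatment gives a barrier of 21.2 kcal/mol at ωB97M-V/def2-TZVP//B3LYP-D3(BJ)/def2-SVP in the gas phase, in free energy (harmonic, 1 M), above the reactant at its lowest located minimum. The low-mode treatment gives a barrier of 21.0 kcal/mol at ωB97M-V/def2-TZVP//B3LYP-D3(BJ)/def2-SVP in the gas phase, in free energy (low modes after Grimme, 1 M), above the reactant at its lowest located minimum.

And when the method changes? One set of structures, the saddle point and the minima on both sides as optimised at B3LYP-D3(BJ)/def2-SVP, gives a barrier in electronic energy above the reactant at its lowest located minimum in the gas phase of 13.0 kcal/mol at B3LYP-D3(BJ)/def2-SVP, 16.5 kcal/mol at B3LYP-D3(BJ)/def2-TZVP, 19.1 kcal/mol at M06-2X/6-311+G(d,p), 15.3 kcal/mol at PBE0-D3(BJ)/def2-SVP and 23.4 kcal/mol at ωB97M-V/def2-TZVP. In a first comparison, set against B3LYP-D3(BJ)/def2-SVP, B3LYP-D3(BJ)/def2-TZVP//B3LYP-D3(BJ)/def2-SVP raises the barrier, counted from the reactant at its lowest located minimum, by 3.5 kcal/mol; both barriers are in electronic energy in the gas phase. In a second, set against B3LYP-D3(BJ)/def2-SVP, M06-2X/6-311+G(d,p)//B3LYP-D3(BJ)/def2-SVP raises the barrier, counted from the reactant at its lowest located minimum, by 6.1 kcal/mol; both barriers are in electronic energy in the gas phase. In a third, set against B3LYP-D3(BJ)/def2-SVP, PBE0-D3(BJ)/def2-SVP//B3LYP-D3(BJ)/def2-SVP raises the barrier, counted from the reactant at its lowest located minimum, by 2.3 kcal/mol; both barriers are in electronic energy in the gas phase.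

Where does the step lead? The path closes with a reaction energy of -22.5 kcal/mol at ωB97M-V/def2-TZVP//B3LYP-D3(BJ)/def2-SVP in the gas phase, in electronic energy, between the minima at the two ends of the path. The same two minima also show a reaction energy of -24.2 kcal/mol at B3LYP-D3(BJ)/def2-SVP in the gas phase, in electronic energy, between the minima at the two ends of the path. Next comes a reaction energy of -19.2 kcal/mol at ωB97M-V/def2-TZVP//B3LYP-D3(BJ)/def2-SVP in the gas phase, in electronic energy, between the separate, relaxed molecules of the two sides. The blind forecast of -36.0 kcal/mol for the reaction energy in electronic energy between the separate, relaxed molecules of the two sides at ωB97M-V/def2-TZVP//B3LYP-D3(BJ)/def2-SVP in the gas phase lies 16.8 kcal/mol under the calculated value.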